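`CC[N+:8](=[CH2:5])[O-:3].CC/[CH:7]=[N:9]/C`

Two bonds have to be made, C5-N9 and O3-C7, and the labels are those of `CC[N+:8](=[CH2:5])[O-:3].CC/[CH:7]=[N:9]/C>>CC[N:8]1[CH2:5][N:9](C)[C@@H:7](CC)[O:3]1`. No bond is lost outright in the drawing: C5-N8 drops to a single bond, and N9-C7 drops to a single bond. C5 is the methylene end of the one partner, whose N8 bears an ethyl group and a formal positive charge and whose O3 bears a formal negative charge. C7 is the imine carbon of the other partner and bears an ethyl group, while N9 bears a methyl group. The product is neutral, with O3, N8, C5, N9 and C7 joined in a five-membered ring.

The step drawn here, read from left to right, is a 1,3-dipolar cycloaddition of a nitrone to an imine.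

What shape does the saddle point take? The reacting atoms form a ring of five atoms, and the transition state is endo: the ethyl group on C7, the partner imine's carbon, points to the side of the dipole's middle atom, N8.

That leaves the height. How far does the saddle point stand over the two separated molecules, what becomes of that figure from one kind of energy to the next, and where does the step end?

Start with the height itself. For everything that comes, the level is ωB97M-V/def2-TZVP//B3LYP-D3(BJ)/def2-SVP in the gas phase, the energies are given in electronic energy and a barrier is counted from the separated molecules, unless something else is named. On that footing the calculation finds a 16.4 kcal/mol barrier above the separated molecules, in electronic energy at ωB97M-V/def2-TZVP//B3LYP-D3(BJ)/def2-SVP in the gas phase.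

What do the zero-point vibrations make of that figure? The saddle point now stands at an 18.2 kcal/mol barrier above the separated molecules, in electronic energy with zero-point energy at ωB97M-V/def2-TZVP//B3LYP-D3(BJ)/def2-SVP in the gas phase.

And once the thermal terms of the enthalpy enter? Here the same saddle point carries a 17.5 kcal/mol barrier above the separated molecules, in enthalpy at ωB97M-V/def2-TZVP//B3LYP-D3(BJ)/def2-SVP in the gas phase.

What of the free energy? It is the difference between the saddle point and the starting molecules at a given temperature and standard state, and it is the quantity that enters the rate of a step. Taken in the harmonic way, the saddle point stands at a 30.8 kcal/mol barrier above the separated molecules, in free energy (harmonic, 1 atm) at ωB97M-V/def2-TZVP//B3LYP-D3(BJ)/def2-SVP in the gas phase.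

How much hangs on the handling of the low modes? Treated after Grimme, they give a 31.4 kcal/mol barrier above the separated molecules, in free energy (low modes after Grimme, 1 atm) at ωB97M-V/def2-TZVP//B3LYP-D3(BJ)/def2-SVP in the gas phase.

The standard state is the final thing to change in this series. What happens when a concentration replaces the pressure as the reference? The harmonic treatment now comes to a 28.9 kcal/mol barrier above the separated molecules, in free energy (harmonic, 1 M) at ωB97M-V/def2-TZVP//B3LYP-D3(BJ)/def2-SVP in the gas phase. The treatment after Grimme brings a 29.5 kcal/mol barrier above the separated molecules, in free energy (low modes after Grimme, 1 M) at ωB97M-V/def2-TZVP//B3LYP-D3(BJ)/def2-SVP in the gas phase.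

Where does the step lead?

The step has a reaction energy that comes to -19.4 kcal/mol between the minima at the two ends of the path, in electronic energy at ωB97M-V/def2-TZVP//B3LYP-D3(BJ)/def2-SVP in the gas phase.

The path has a reaction energy that comes to -13.7 kcal/mol between the minima at the two ends of the path, in electronic energy at B3LYP-D3(BJ)/def2-SVP in the gas phase.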